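`C=[CH2:6].[H]/N=C(/N)[N:7]=[C:1]=O`

Which bonds change when ethene reacts at the isocyanate group of a molecule that also carries an amidine unit, and what stands at the reacting atoms?

The ring of four atoms in which the bonds change at the saddle point runs C1, C6, H6, N7, in the reaction `C=[CH2:6].[H]/N=C(/N)[N:7]=[C:1]=O>>[H]/N=C(/N)[NH:7][C:1](=O)[CH:6]=C`. In this step a carbon-carbon bond forms, a hydrogen-nitrogen bond forms, a carbon-hydrogen bond breaks and a carbon-nitrogen double bond becomes a single bond; the steps of its class, steps that start from two molecules, taken from a public data set and computed anew, all share this pattern of bonds between the same elements. For the class it counts which bonds change and which of them share an atom, nothing else in the molecules; no member has more than 10 non-hydrogen atoms.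

Ethene, `C=[CH2:6]`, has two carbons joined by a double bond; C6 is one of them and bears H6 and a further hydrogen. The other molecule, `[H]/N=C(/N)[N:7]=[C:1]=O`, carries the isocyanate group, in which C1 stands between N7 and the oxygen atom with a double bond to each. N7 also has a single bond to the central carbon of the amidine unit, and that carbon bears an amino group and an imine nitrogen with its hydrogen. C1-C6 forms between the isocyanate carbon and ethene. C6-H6 breaks and N7-H6 forms, with H6 as the atom shared by these two bonds. N7-C1 drops to a single bond. The product, `[H]/N=C(/N)[NH:7][C:1](=O)[CH:6]=C`, is new in C1-C6 and N7-H6: C1 bears the oxygen atom, N7 and C6; C6 bears C1, one hydrogen and a double bond to a methylene end; N7 bears the former H6, C1 and the amidine carbon.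

The two barriers are taken from the separated molecules; one level serves throughout, B3LYP-D3(BJ)/def2-SVP in the gas phase, for geometries and harmonic frequencies too; in this class two molecules meet at the saddle point. To the electronic barrier is added the change in zero-point energy, the energy that a molecule's vibrations keep even at absolute zero. This step's barrier is 52.8 kcal/mol in electronic energy and 51.6 kcal/mol with zero-point energy: a correction of -1.2 kcal/mol. The class is counted over 75 steps: their median correction is -1.8 kcal/mol, and four in five of them fall between -2.5 kcal/mol and -0.5 kcal/mol; the step told here lies inside that range. To estimate a further step of this class, take 1.8 kcal/mol off its electronic barrier and expect to be within 1.3 kcal/mol, as for at least four in five counted steps. Here: 51.0 kcal/mol with the median correction, 51.6 kcal/mol by the calculation: 0.6 kcal/mol apart, inside the margin.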